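I have two bonds to make in `O=C1CC/[N+:5](=[CH:4]/C2CC2)[N-:7]1.[CH2:3]=[O:6]>>O=C1CC[N:5]2[C@H:4](C3CC3)[O:6][CH2:3][N:7]12`: C4-O6 forms and N7-C3 forms. C4-N5 drops to a single bond. O6-C3 drops to a single bond. N5 carries the formal plus charge and N7 the formal minus charge. C4 bears the cyclopropyl group, and C3 and O6 come from the carbonyl group of the partner. N5 and N7 stay bonded to each other, so a ring closes through N5, C4, O6, C3 and N7.

The step drawn here, read from left to right, is a 1,3-dipolar cycloaddition of an azomethine imine to a carbonyl group.

So I know what changes. Now I ask how high the saddle point stands. Measured from what? In which kind of energy? I settle the terms before I take any number. Here the level is ωB97M-V/def2-TZVP//B3LYP-D3(BJ)/def2-SVP in the gas phase, energies are told in electronic energy and a barrier is measured from the separated molecules, save where something else is named.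

I start with the bare energy. The calculation places the saddle point at a barrier of 1.7 kcal/mol at ωB97M-V/def2-TZVP//B3LYP-D3(BJ)/def2-SVP in the gas phase, in electronic energy, above the separated molecules. Keeping the same saddle point, I move the zero and read a barrier of 10.9 kcal/mol at ωB97M-V/def2-TZVP//B3LYP-D3(BJ)/def2-SVP in the gas phase, in electronic energy, above the complex of the two partners.

I go back and work through the kinds of energy, one at a time. Vibrations enter with the zero-point term, and I get a barrier of 4.4 kcal/mol at ωB97M-V/def2-TZVP//B3LYP-D3(BJ)/def2-SVP in the gas phase, in electronic energy with zero-point energy, above the separated molecules.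

The enthalpy of activation is the heat content of the saddle point minus that of the starting molecules, with zero-point and thermal terms included. For this step I find a barrier of 3.2 kcal/mol at ωB97M-V/def2-TZVP//B3LYP-D3(BJ)/def2-SVP in the gas phase, in enthalpy, above the separated molecules.

Now I take free energy, and the calculation has a barrier of 16.2 kcal/mol at ωB97M-V/def2-TZVP//B3LYP-D3(BJ)/def2-SVP in the gas phase, in free energy (harmonic, 1 atm), above the separated molecules. I treat the low modes differently and arrive at a barrier of 16.3 kcal/mol at ωB97M-V/def2-TZVP//B3LYP-D3(BJ)/def2-SVP in the gas phase, in free energy (low modes after Grimme, 1 atm), above the separated molecules.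

One setting remains, the standard state. I change it and go back to the harmonic modes, which gives a barrier of 14.3 kcal/mol at ωB97M-V/def2-TZVP//B3LYP-D3(BJ)/def2-SVP in the gas phase, in free energy (harmonic, 1 M), above the separated molecules. I apply the low-mode treatment once again and note a barrier of 14.4 kcal/mol at ωB97M-V/def2-TZVP//B3LYP-D3(BJ)/def2-SVP in the gas phase, in free energy (low modes after Grimme, 1 M), above the separated molecules.

That settles the barrier. Where does the step lead? The geometry level has a -14.3 kcal/mol reaction energy at B3LYP-D3(BJ)/def2-SVP in the gas phase, in electronic energy, between the minima at the two ends of the path. The step has a -20.7 kcal/mol reaction energy at ωB97M-V/def2-TZVP//B3LYP-D3(BJ)/def2-SVP in the gas phase, in electronic energy, between the minima at the two ends of the path.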